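`C[C:6]1(C)[O:8][CH:2]=[C:1]1c1ccc(C#N)cc1`

Start with O8-C6, O8-C2, C1-C6 and C2-C1, labelled in the reaction as drawn: `C[C:6]1(C)[O:8][CH:2]=[C:1]1c1ccc(C#N)cc1>>C[C:6](C)=[C:1](c1ccc(C#N)cc1)[CH:2]=[O:8]`. The step drawn here, read from left to right, is a four-electron ring opening of a 2H-oxete. The reactant is a four-membered ring of O8, C2, C1 and C6, with one oxygen and three carbons. C6 is the saturated ring carbon: it carries two methyl groups and is bonded to O8 and C1. C2 carries one hydrogen and is joined to C1 by the double bond of the ring. C1 bears a phenyl ring with a cyano group para to the point of attachment. The product is an open-chain aldehyde with C2 as its carbonyl carbon, attached to C1 of an alkene whose other end, C6, holds the two methyl groups. O8-C6 breaks. O8-C2 rises to a double bond, the carbonyl of the aldehyde. C1-C6 rises to a double bond, the alkene of the product. C2-C1 drops to a single bond. As its zero a barrier has the reactant at its lowest located minimum; the structures are the gas-phase ones throughout, and a solvent model is laid on them in single-point calculations; one level serves throughout, B3LYP-D3(BJ)/def2-SVP, and the energies are electronic. This step's barrier stands at 23.9 kcal/mol in the gas phase and at 22.6 kcal/mol in a conductor-like polarizable continuum model of toluene; the shift with the change of medium is -1.3 kcal/mol. In the class as counted, 318 steps, the barrier shifts by a median of -0.9 kcal/mol, in eight of ten steps by -1.3 kcal/mol to -0.4 kcal/mol; this step belongs to those counted and lies at the lower edge of that span. Should a further step of the class come up, take 0.9 kcal/mol off its barrier in the gas phase to estimate the one in the conductor-like model of toluene, the margin being 0.5 kcal/mol (so far does the span reach from its median); the margin tells how well the one medium's barrier can stand in for the other's, nothing on the continuum model's accuracy; the margin of this class is larger than half of its median shift (0.5 kcal/mol against 0.9 kcal/mol): in eight of ten counted steps the barrier shifts the same way, by -1.3 kcal/mol at one end and -0.4 kcal/mol at the other. Worked through for this step, 23.9 kcal/mol less 0.9 kcal/mol equals 23.0 kcal/mol; computed in the conductor-like model of toluene, the barrier is 22.6 kcal/mol; the two lie 0.4 kcal/mol apart, inside the margin; without the 0.9 kcal/mol of the rule the gap is 1.3 kcal/mol.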